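`C/[CH:4]=[CH:7]\N.N[CH2:5][CH:8]=O`

Two bonds have to be made, C5-C4 and C8-C7, and one has to be given up, C5-C8. The partners are the enamine `C/[CH:4]=[CH:7]\N` and the amino aldehyde `N[CH2:5][CH:8]=O`. In the enamine, C4 bears the methyl group and C7 the amino group, and the two carbons are joined by a double bond. In the aldehyde, C5 is the methylene carbon that bears the amino group, and C8 is the carbonyl carbon. The product `C[C@H:4]([C@H:7](N)[CH:8]=O)[CH2:5]N` has the aminomethyl group on C4 and the formyl group on C7. The single bond of the aldehyde is thus opened, and its two ends are laid across the double bond of the enamine, while C7-C4 drops to a single bond. The four reacting atoms C4, C5, C8 and C7 form a ring of four atoms at the transition state.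

Three questions are open. Where on the path does the transition state lie? How high is it? Which of the two new bonds is made ahead of the other?

Two conventions are needed to follow the path. For the bonds, the bond orders are of Wiberg's kind, in the IAO basis and the charges are IAO charges. For the energies, energies are given in electronic energy at B3LYP-D3(BJ)/def2-SVP in the gas phase, unless something else is named, and a barrier is counted from the complex of the two partners.

The place to begin is the reactant end of the path, where the thing to look at is the distance of each end of the aldehyde from its carbon of the enamine. The calculation finds that at 3% of the stretch of the path in which the bonds change the electronic energy at B3LYP-D3(BJ)/def2-SVP in the gas phase is 18.8 kcal/mol above the complex of the two partners, with C5-C4 at 2.58 Å (bond order 0.01), C8-C7 at 2.25 Å (0.13), C5-C8 at 1.56 Å (0.94).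

The next thing to look at is the region of the top of the profile, with the same three bonds in view. As for its position, the transition state comes at 47% of the stretch of the path in which the bonds change. A little beyond it, at 51% of the stretch of the path in which the bonds change the electronic energy at B3LYP-D3(BJ)/def2-SVP in the gas phase is 65.4 kcal/mol above the complex of the two partners, with C5-C4 at 2.33 Å (bond order 0.32), C8-C7 at 1.62 Å (0.76), C5-C8 at 2.02 Å (0.42).

The height of the profile is the second question. The path's own level of geometry yields a barrier of 65.9 kcal/mol in electronic energy above the complex of the two partners at B3LYP-D3(BJ)/def2-SVP in the gas phase. A single-point energy on the same geometries returns a barrier of 67.0 kcal/mol in electronic energy above the complex of the two partners at ωB97M-V/def2-TZVP//B3LYP-D3(BJ)/def2-SVP in the gas phase.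

There remains the sequence of the two carbon-carbon bonds that are made. The formyl carbon and the methylene carbon leave one another and each finds its own partner in the enamine; do the two arrive at once? In the computed bond orders, along the path C5-C4 lags behind C8-C7.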